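I begin with the drawing: `N(/OC/C=C(/[C:6]#[CH:8])C)=C1\[C@@H]2CCN(C2)C1.c1cc(ccc1C[N:2]=[N+:1]=[N-:3])F>>[c:6]1([n:3][n:1][n:2](Cc2ccc(cc2)F)[cH:8]1)/C(C)=C/CO/N=C1/[C@@H]2CCN(C2)C1`. C8 is the terminal alkyne carbon and carries one hydrogen. C6 is its partner in the triple bond. C6 carries the rest of the substrate: a carbon with a methyl group, double-bonded to a further carbon. A methylene group comes next, then an oxygen on a nitrogen, and that nitrogen is double-bonded to a carbon of a bicyclic amine. Now the azide. N2 carries the methylene group of the fluorobenzyl azide. N1 is the central nitrogen. N3 is the terminal nitrogen and carries nothing else. The methylene group is joined to a benzene ring with a fluorine in the para position.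

In kind, the step is a cycloaddition of an azide to a terminal alkyne that gives the 1,4-triazole. Which azide nitrogen meets which alkyne carbon? I read the product. C8-N2 forms. C6-N3 forms. C6, C8, N2, N1 and N3 make up its ring, and C8 keeps its hydrogen. The fluorobenzyl group stays on N2. The side chain on C6 stands in the product as it stands in the substrate, with its double bond, its oxygen and its bicyclic amine. Geometries and energies were produced by the neural network potential OrbMol v2. The potential stands in for ωB97M-V/def2-TZVPD. Geometries and energies both carry a correction from a small network taught on like steps at the potential's target DFT level.

Now I ask about the transition state. How wide is each gap between the atoms that bond, and which gap is the wider? C6-N3 at the transition state, 2.20 Å, is longer than C8-N2, 2.09 Å. I set that beside the new ring, which has C8-N2 at 1.35 Å at the product end of the path and a C6-N3 distance of 1.36 Å at the path's product end.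

One thing remains: the energy. For that, the scale is gas-phase electronic energy, from the complex of both partners. How high is the barrier? The step faces a barrier of 29.2 kcal/mol. And where does the step finish? I close the account with an energy of reaction of -65.7 kcal/mol between the minima at either end. Only one starting arrangement and conformer of the partners was followed.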